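`C[Si](C)(C)[C:1]#[N+:8][O-:7].C[C:6]1=[CH:9]C1`

The bonds to be made are C1-C9 and O7-C6. C1-C9 forms between the silicon-bearing carbon of one molecule and the alkene carbon of the other that carries a hydrogen atom. O7-C6 forms between the terminal oxygen of the silicon-bearing molecule and the alkene carbon that carries a methyl group. No bond is drawn as breaking. Of the drawn multiple bonds, C1-N8 drops to a double bond and C9-C6 drops to a single bond.

One partner is `C[Si](C)(C)[C:1]#[N+:8][O-:7]`, a chain of carbon, nitrogen and oxygen. C1 is triply bonded to N8, which carries a formal positive charge, and O7 is singly bonded to N8 and carries a formal negative charge. The remaining substituent on C1 is a trimethylsilyl group, attached through silicon, so the silicon atom stands directly on a reacting carbon.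

The other partner is `C[C:6]1=[CH:9]C1`, a three-membered carbon ring. Its atoms are C6, C9 and a methylene carbon, and the double bond joins C6 and C9. C6 carries the methyl group, C9 carries one hydrogen atom, and the methylene carbon is bonded to both of them.

The product, `C[Si](C)(C)[C:1]1=[N:8][O:7][C@@:6]2(C)C[C@@H:9]12`, is a neutral bicycle with no formal charges. A five-membered ring runs through C1, N8, O7, C6 and C9, and the three-membered ring is still present, sharing C6 and C9 with it. The trimethylsilyl group remains on C1, which is now doubly bonded to N8. C6 now bears O7, the methyl group, the methylene carbon and C9. C9 keeps its hydrogen atom. The product is drawn with a defined configuration at both C6 and C9.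

This reaction's class has a card, which rests on 54 reactions of our own computing; each is, as drawn, a 1,3-dipolar cycloaddition of a nitrile oxide to an alkene, and has a path that joins its two ends; all of them pair a nitrile oxide with a cyclopropene. The level is ωB97M-V/def2-TZVP//B3LYP-D3(BJ)/def2-SVP in the gas phase, the energies are electronic, and a barrier counts from the separated molecules. The card's median barrier is 9.7 kcal/mol, and eight of ten of its barriers lie between 8.6 kcal/mol and 12.7 kcal/mol. The card's test on itself: each member is left out in turn and given the median of the others; the mean absolute error is 1.4 kcal/mol, and 70% of the estimates lie within two kcal/mol. For this reaction the estimate, the median of the other members, is 9.7 kcal/mol. The barrier from the calculation itself is 14.6 kcal/mol. That lies over the upper end of the span of the card's middle eight tenths. The estimate is 4.9 kcal/mol too low; this miss is larger than the card's mean error, 1.4 kcal/mol. At the saddle point, C1-C9 measures 2.26 Å to 2.31 Å in eight of ten of the card's reactions, 2.28 Å by the card's estimate and 2.21 Å in the calculation; O7-C6 measures 2.35 Å to 2.52 Å in eight of ten of the card's reactions, 2.43 Å by the card's estimate and 2.36 Å in the calculation. As judged by how far its bonds have changed, the saddle point is early.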